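This case concerns a single step, the opening of `CCC[C@@H:7]1[CH2:5][O:3][C:6]1=O` into `CCCC=C=O` and `C=O`, and the discussion stays with that step. A forecaster working blind had the drawn structures in front of it, along with the list of bonds that change, the level and the medium. It had nothing from the calculation: no length, no bond order, no energy.

The drawing shows a ring of four atoms with one oxygen in it, a carbonyl group on the ring, and a propyl chain on the ring carbon next to that carbonyl. In labels, C7 bears the propyl group and is bonded to the methylene carbon C5. C5 is bonded to the ring oxygen O3, O3 to the carbonyl carbon C6, and C6 back to C7. Two ring bonds break in this step, C7-C5 and O3-C6. C7-C6 rises to a double bond in the ketene, and C5-O3 rises to a double bond in formaldehyde.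

From these structures the forecaster reasoned that the step should be strongly uphill. It reasoned that no new sigma bond would be made. The forecaster concluded that the transition state should resemble the products and should come late on the path. The barrier was expected to rest on the cost of breaking a carbon-carbon sigma bond. The propyl group on C7 was thought to ease the step slightly. The forecaster argued that the cost of the carbon-carbon bond should remain the essential one. It inferred a figure for the barrier from that cost.

The two breaking bonds were treated separately. The forecaster reasoned that lone pairs on O3 and on the carbonyl oxygen could assist the loosening of O3-C6. It reasoned that C7-C5 had no such help as a plain single bond between two saturated carbons. That bond was expected to be stretched further at the saddle and should still keep partial bonding character. The forecaster concluded with a figure for each distance.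

The calculation can now be taken item by item, beginning with the geometry. The optimised ring has a C7-C5 distance of 1.54 Å at the reactant end of the path and an O3-C6 distance of 1.37 Å. Turning to the saddle point, the carbon-carbon bond shows a C7-C5 distance of 2.27 Å at the transition state. The forecast of 2.15 Å for C7-C5 was 0.12 Å too short, which counts as a hit. The carbon-oxygen bond in the same structure shows an O3-C6 distance of 1.84 Å. The forecast of 1.95 Å for O3-C6 was 0.11 Å too long, which counts as a hit.

The next measure is the bond order. By bond order is meant the Wiberg bond order in the IAO basis, by charge the IAO charge, at B3LYP-D3(BJ)/def2-SVP. Of the breaking pair, the bond order of C7-C5 at the transition state, 0.34, and that of O3-C6, 0.39, are about the same. Beside them stand a bond order of 1.37 for C7-C6 at the transition state and a bond order of 1.46 for C5-O3. C7-C5 has covered 65% of the way to its product bond order, and O3-C6 has covered 64% of the way to its product bond order. At the transition state, C7-C5 and O3-C6 are about equally far along. The two breaking bonds have made 65% of their change in bond order on average at the transition state. As to the position of the saddle point on the path, the blind forecast that the transition state would be late holds: this is a late transition state. The path has a single stage.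

The charges can be set side by side, atom by atom. C7 carries -0.18 e on C7 at the reactant end of the path and -0.29 e on C7 at the transition state. For C5 the pair is -0.04 e on C5 at the reactant end of the path and 0.09 e on C5 at the transition state. O3 holds -0.36 e on O3 at the reactant end of the path and -0.41 e on O3 at the transition state. C6 has 0.52 e on C6 at the reactant end of the path and 0.46 e on C6 at the transition state.

What remains is the energy of the step. What follows is electronic energy at PBE0-D3(BJ)/def2-TZVP on geometries from B3LYP-D3(BJ)/def2-SVP in the gas phase wherever nothing else is named, with each barrier counted from the minimum at the reactant end of the path. For the ring opening as a whole, the calculation gives a 38.0 kcal/mol reaction energy in electronic energy between the minima at the two ends of the path at PBE0-D3(BJ)/def2-TZVP//B3LYP-D3(BJ)/def2-SVP in the gas phase. The climb to the saddle point comes out as a barrier in electronic energy above the minimum at the reactant end of the path at PBE0-D3(BJ)/def2-TZVP//B3LYP-D3(BJ)/def2-SVP in the gas phase that comes to 59.5 kcal/mol. The blind forecast of 56.0 kcal/mol for the barrier in electronic energy above the minimum at the reactant end of the path at PBE0-D3(BJ)/def2-TZVP//B3LYP-D3(BJ)/def2-SVP in the gas phase was 3.5 kcal/mol too low.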